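What are the barrier and the transition-state bond lengths of the step `n1c(nc(NCc2ccc(cc2)OC)c2ncn(C(C)C)c21)N[C@@H]1[C@@H:8]([O:1][C:4](C)=[O:6])[CH2:5]CCC1>>c12nc(nc(NCc3ccc(OC)cc3)c2ncn1C(C)C)N[C@@H]1[CH:8]=[CH:5]CCC1.C[C:4]([OH:6])=[O:1]`?

The forecaster could see the structures and the bonds that change, and it could see no number of the calculation. This is a loss of acetic acid from an acetate. In the reactant O1 links C8 of the ring to the acyl carbon C4, and C4 carries the carbonyl oxygen O6. C5 is the ring neighbour of C8 and bears H5. The C8-O1 and C5-H5 bonds break, and O6-H5 forms. C4-O6 drops to a single bond, O1-C4 turns into a double bond, and C5-C8 turns into a double bond.

The forecaster pictured O6 reaching back to take H5 from C5 with no base or catalyst. It reasoned that charge separation would have nothing to stabilise it in the gas phase, so the barrier should go up. The forecaster reasoned that C8 would gain some carbocation character with no conjugating group to stabilise it. It thought the amino nitrogen on the neighbouring ring carbon slightly withdrawing, so the barrier should rise a little. The purine and the methoxybenzyl group should do little directly. The forecaster reasoned that the amine hydrogen could interact weakly with the ester in the reactant, adding slightly to the cost. For the hydrogen, the forecaster expected a strongly basic oxygen at O6 and cationic character at C8, which should make the transfer fairly advanced. H5 should stand near the centre between C5 and O6, slightly closer to oxygen.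

The origin of energies and coordinates is OrbMol v2 (a neural network potential). The potential mimics ωB97M-V in def2-TZVPD. A small network taught on like steps at the potential's target DFT level adjusted the electronic energies and left the geometries unchanged. The measure is gas-phase electronic energy, from the path's first minimum.

The step has an activation barrier of 49.3 kcal/mol. The blind guess of 49.0 kcal/mol for the barrier lay 0.3 kcal/mol too low. Next comes a 7.7 kcal/mol reaction energy, between the two end minima, where the products remain together as one complex. One initial conformer underlies the barrier.

Now the geometry, beginning at C8. The optimised structures show C8-O1 measuring 1.45 Å at the path's start and C8-O1 at 2.08 Å in the transition structure. The Wiberg bond orders were taken from GFN2-xTB. Around C8 the saddle point carries a C8-O1 bond order of 0.28 in the transition state and a C5-C8 bond order of 1.38. Within the acetate group the saddle point carries a C4-O6 bond order of 1.43 and an O1-C4 bond order of 1.49.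

That leaves H5. In the reactant H5 is bound to C5, with a C5-H5 separation of 1.09 Å at the path's start. On the carbon side the saddle point has a C5-H5 bond order of 0.51 at the saddle and C5-H5 at 1.26 Å in the transition state. The forecast of 1.32 Å for C5-H5 came out 0.06 Å too long. The acid in the products has O6-H5 of length 0.98 Å at the path's end. On the oxygen side the saddle point has an O6-H5 bond order of 0.29 at the saddle point and O6-H5 at 1.39 Å in the transition structure. The guess of 1.29 Å for O6-H5 proved 0.10 Å too short. Zero-point energy is left out of the electronic energies, and a hydrogen moves in this step.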